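We begin with what the forecaster had in front of it: the structures, the bonds that change, the level and the medium. It had no number of the calculation, no energy and no distance. Let us take this slowly and read the drawing the same way. Here is the step we all start from: `CC[C:8](=[CH2:2])[CH2:7][O:3][CH-:4][c:5]1ccccc1>>CC[C:8]([CH2:2][C@H:4]([O-:3])[c:5]1ccccc1)=[CH2:7]`.

On the left, C4 carries the negative charge, and it also bears the phenyl ring and O3. O3 is joined to C7, C7 is joined to C8, and C8 carries the ethyl group and a double bond to the methylene end C2. On the right, the negative charge stands on O3, C4 is joined to C2, and C8 has its double bond to C7. Reading across the arrow, C2-C4 forms and C7-O3 breaks. C8-C7 rises to a double bond, and C2-C8 drops to a single bond. The step drawn here, read from left to right, is a [2,3]-Wittig rearrangement.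

The forecaster reasoned from the groups on those atoms. It reasoned that the phenyl group on C4 would spread the negative charge, so the reactant should be a fairly comfortable carbanion. It argued that the charge would end on an electronegative oxygen, so the step should run strongly downhill. The forecaster concluded that such a step should pass through a transition state resembling the reactant. It reasoned that a bare anion in the gas phase would spread its charge over carbon, oxygen and the alkene at the saddle, which should keep the saddle relatively low. The forecaster guessed one number for the barrier and one length each for C2-C4 and C7-O3. It expected an early transition state.

Now we turn to the calculation, and we take the geometry before any energy. Start with the bond that breaks. The optimised structures give C7-O3 measuring 1.43 Å at the reactant end of the path, then C7-O3 measuring 1.71 Å at the transition state. The forecast of 1.98 Å for C7-O3 came out 0.27 Å too long.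

The bond that forms comes next. Here the calculation has C2-C4 measuring 1.62 Å at the product end of the path, then C2-C4 measuring 2.86 Å at the transition state. On the new carbon-carbon distance, the forecast of 2.30 Å for C2-C4 came out 0.56 Å too short.

Now for the electrons, and we write down our definitions on the side of the board. The bond orders are of Wiberg's kind, in the IAO basis and the charges are IAO charges, at B3LYP-D3(BJ)/def2-SVP. The calculation assigns a C2-C4 bond order of 0.12 at the transition state and a C7-O3 bond order of 0.63. The allyl part of the molecule shows a C2-C8 bond order of 1.66 and a C8-C7 bond order of 1.19. Around C4 we read an O3-C4 bond order of 1.22 and a C4-C5 bond order of 1.31.

Let us add the charges, atom by atom, each pair on one line. The calculation pairs C4 with a charge of -0.19 e at the reactant end of the path with C4 with a charge of -0.08 e at the transition state. Beside it we write O3 with a charge of -0.38 e at the reactant end of the path and O3 with a charge of -0.42 e at the transition state. The third line has C7 with a charge of -0.03 e at the reactant end of the path and C7 with a charge of -0.15 e at the transition state.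

How far along the way do the two main bonds stand? Counted as progress, C2-C4 has covered 12% of the way to its product bond order, and C7-O3 has covered 35% of the way to its product bond order. At the transition state, C2-C4 is less advanced than C7-O3. On average the two forming and breaking bonds stand at 24% of their change in bond order at the transition state. The blind forecast that the transition state would be early holds: this is an early transition state.

What motion carries the molecule over the saddle? The calculation characterises it by a single imaginary frequency of 445i cm-1. C7-O3 makes up 100% of the stretching of the two forming and breaking bonds in the imaginary mode, and C2-C4 makes up 0% of the stretching of the two forming and breaking bonds in the imaginary mode.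

Energies come last on our board. Energies are given in free energy (harmonic, 1 atm) at ωB97X-D/def2-TZVP//B3LYP-D3(BJ)/def2-SVP in the gas phase, unless something else is named, and a barrier is counted from the minimum at the reactant end of the path. Across the whole path the calculation has a -25.7 kcal/mol reaction energy in free energy (harmonic, 1 atm) between the minima at the two ends of the path at ωB97X-D/def2-TZVP//B3LYP-D3(BJ)/def2-SVP in the gas phase. How high is the climb along the way? On the geometries optimised at B3LYP-D3(BJ)/def2-SVP, the saddle point's and those of the minima on both sides, the barrier in free energy (harmonic, 1 atm) above the minimum at the reactant end of the path in the gas phase comes to 3.9 kcal/mol at B3LYP-D3(BJ)/def2-SVP, 8.5 kcal/mol at M06-2X/6-31G(d), 5.7 kcal/mol at PBE0-D3(BJ)/def2-SVP, 9.8 kcal/mol at ωB97M-V/def2-TZVP and 8.9 kcal/mol at ωB97X-D/def2-TZVP. The blind forecast of 17.0 kcal/mol for the barrier in free energy (harmonic, 1 atm) above the minimum at the reactant end of the path at ωB97X-D/def2-TZVP//B3LYP-D3(BJ)/def2-SVP in the gas phase came out 8.1 kcal/mol too high.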